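The question is how far, and which way, the barrier of this step is corrected between two kinds of energy, and what margin belongs on a further step of its class. The reaction as drawn, `[H]/N=C(/C[CH:5]([NH2:8])[CH3:7])[C:2](C)=[O:6]>>[H]/N=C(/C/[CH:5]=[N:8]/[H])[C:2](C)([OH:6])[CH3:7]`, has a methyl group and the carbonyl oxygen O6 on C2, and an amino group and the methyl carbon C7 on C5. The steps of one class all share one pattern of changing bonds between the same elements; in this step a carbon-carbon bond forms, a hydrogen-oxygen bond forms, a carbon-carbon bond breaks, a hydrogen-nitrogen bond breaks, a carbon-nitrogen single bond becomes a double bond and a carbon-oxygen double bond becomes a single bond; the members are steps that start from one molecule, taken from a public data set and computed anew. For the class it counts which bonds change and which of them share an atom, nothing else in the molecule; no member has more than 10 non-hydrogen atoms.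

The reactant is an open chain of six carbons that holds a ketone, an imine and a primary amine. The ketone carbon C2 is bonded to the imine carbon, whose nitrogen bears one hydrogen. A methylene group joins that imine carbon to C5, which also bears one hydrogen. The amino nitrogen N8 carries H8 and a second hydrogen.

Two bonds break: C5-C7 and N8-H8. Two bonds form: C7-C2 and O6-H8. C5-N8 rises to a double bond, and C2-O6 drops to a single bond. At the saddle point the reacting atoms C2, O6, H8, N8, C5 and C7 form a ring of six atoms. In the product `[H]/N=C(/C/[CH:5]=[N:8]/[H])[C:2](C)([CH3:7])[OH:6]`, C2 is a tertiary alcohol carbon bearing two methyl groups and the hydroxyl group of O6, and C5 is a new imine carbon, double-bonded to N8, which keeps one hydrogen.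

One level throughout, B3LYP-D3(BJ)/def2-SVP, gas phase, geometries and harmonic frequencies included; in this class one molecule passes through the saddle point; each barrier is taken from the minimum at the reactant end of the path. To the electronic barrier is added the change in zero-point energy, the energy that a molecule's vibrations keep even at absolute zero. This step's barrier is 61.1 kcal/mol in electronic energy and 58.1 kcal/mol with zero-point energy: a correction of -3.0 kcal/mol. 53 of this class's steps give a median correction of -3.3 kcal/mol; their middle four fifths span -4.6 kcal/mol to -1.9 kcal/mol; the step told here lies inside that range. A margin of 1.4 kcal/mol around the electronic barrier less 3.3 kcal/mol took in at least four in five of these steps: keep it for a further step. What the median correction gives here, 57.8 kcal/mol, misses the computed 58.1 kcal/mol by 0.3 kcal/mol: inside the margin.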